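Which of the numbers for this step is "the barrier", and how high is it?

Let us begin with the bonds in `Cl[C:6]1=[CH:9]C[CH:3]=[CH:8]1.C1CC[C:7](=[S:1])CC1>>Cl[C:6]1=[CH:8][C@H:3]2C[C@@H:9]1[C:7]1(CCCCC1)[S:1]2`: C9-C7 and C3-S1 have to form. C9-C6, C8-C3 and C7-S1 each drop to a single bond, and C6-C8 rises to a double bond. The step drawn here, read from left to right, is a hetero-Diels-Alder reaction of a diene with a thiocarbonyl compound. The left molecule is a five-membered carbon ring with two double bonds and a chlorine on C6; the right one is a six-membered carbon ring that carries the thiocarbonyl group. The product links C9 to C3 through C7 and S1, beside the methylene carbon that already joins them, and C7 stays in its ring.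

So the questions are plain. How high is the saddle point above the starting molecules? Does that height stay put when the kind of energy changes, and by how much does it shift? And where does the step end?

We need a convention before any figure: here the level is ωB97M-V/def2-TZVP//B3LYP-D3(BJ)/def2-SVP in the gas phase, energies are told in electronic energy and a barrier is measured from the separated molecules, save where something else is named. The calculation gives the step an 8.5 kcal/mol barrier above the separated molecules, in electronic energy at ωB97M-V/def2-TZVP//B3LYP-D3(BJ)/def2-SVP in the gas phase. That is the bare figure, and every other kind of energy starts from the same saddle point. Read the words behind each figure as closely as the figure itself.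

Zero-point energy enters, and the climb comes out as a 10.1 kcal/mol barrier above the separated molecules, in electronic energy with zero-point energy at ωB97M-V/def2-TZVP//B3LYP-D3(BJ)/def2-SVP in the gas phase. Enthalpy comes next, with a 9.6 kcal/mol barrier above the separated molecules, in enthalpy at ωB97M-V/def2-TZVP//B3LYP-D3(BJ)/def2-SVP in the gas phase. Moving on to free energy, we meet a 24.1 kcal/mol barrier above the separated molecules, in free energy (harmonic, 1 atm) at ωB97M-V/def2-TZVP//B3LYP-D3(BJ)/def2-SVP in the gas phase. Change the treatment of the low modes and the figure becomes a 24.3 kcal/mol barrier above the separated molecules, in free energy (low modes after Grimme, 1 atm) at ωB97M-V/def2-TZVP//B3LYP-D3(BJ)/def2-SVP in the gas phase.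

One choice remains. A standard state is the reference at which every species is counted when a free energy is quoted, and for dissolved molecules that reference is a fixed concentration, for a gas a fixed pressure. Change that reference and the harmonic figure becomes a 22.2 kcal/mol barrier above the separated molecules, in free energy (harmonic, 1 M) at ωB97M-V/def2-TZVP//B3LYP-D3(BJ)/def2-SVP in the gas phase. The same reference with the other treatment of the low modes leaves us with a 22.4 kcal/mol barrier above the separated molecules, in free energy (low modes after Grimme, 1 M) at ωB97M-V/def2-TZVP//B3LYP-D3(BJ)/def2-SVP in the gas phase.

Now for where the step leads. The step shows a reaction energy of -19.6 kcal/mol between the minima at the two ends of the path, in electronic energy at B3LYP-D3(BJ)/def2-SVP in the gas phase. It also shows a reaction energy of -24.2 kcal/mol between the minima at the two ends of the path, in electronic energy at ωB97M-V/def2-TZVP//B3LYP-D3(BJ)/def2-SVP in the gas phase.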